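What happens, bond by bond, in `C=[C:2]1C[CH:4]=[CH:7][N:5]=[N:9]1>>C=[C:2]1C[CH:4]1[CH:7]=[N+:5]=[N-:9]`?

Let us start with what the drawing shows, before any energy enters. Go around the reactant with your finger: it is a six-membered ring built from C2, a ring methylene, C4, C7, N5 and N9. C2 carries the exocyclic methylene group, and it has N9 on one side and the ring methylene on the other. C4 is an alkene carbon: it is joined to the ring methylene and double-bonded to C7. C7 is joined to N5, and N5 and N9 are the doubly bonded nitrogen pair of the ring. So the two carbons C2 and C4 both sit next to the same ring methylene.

Now look across the arrow. In the product, C2, the ring methylene and C4 make up a three-membered ring, and C2 still carries its exocyclic methylene group. C4 now carries C7, the carbon of a diazo group with N5 in the middle and N9 at the end. One bond forms, C2-C4, and one breaks, C2-N9. C7-C4 drops to a single bond, and C7-N5 rises to a double bond.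

What could one say from these structures alone? The forecaster reasoned that the six-membered reactant was comfortable, and it thought that the three-membered ring and the diazo group would cost energy. Such a step should be uphill, and its transition state should sit close to the product side, with C2-N9 largely gone and C2-C4 only partly made. The forecaster reasoned that C2-N9 would stretch first, because it thought that bond the weak one. It reasoned, mistakenly, that the exocyclic methylene would stabilize the fragment at C2 as an allyl-type unit (C2 is itself an alkene carbon, so the fragment would be vinyl-type). Only with that bond well extended would C2 swing over to C4 to close the three-membered ring. That sequence should give a path in two recognizable stages through one transition state. The forecaster reasoned that the saddle point would offer little compensation for what was being built, and it guessed a figure for the barrier from that.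

Now turn to the calculation. A word on how the numbers are counted: energies are given in electronic energy at B3LYP-D3(BJ)/def2-SVP in the gas phase, unless something else is named, and a barrier is counted from the minimum at the reactant end of the path. For the bonds, bond orders are Wiberg bond orders in the IAO basis.

Two distances are worth watching along the path, the one between C2 and C4 and the one between C2 and N9. Begin at the reactant side of the stretch. 1% into the stretch of the path in which the bonds change, the electronic energy at B3LYP-D3(BJ)/def2-SVP in the gas phase stands at 16.1 kcal/mol above the minimum at the reactant end of the path; C2-C4 is 2.21 Å long (bond order 0.05), C2-N9 is 1.49 Å long (1.02).

Look next at C2 with its two partners, C4 and N9, at a point further along. 52% into that stretch the energy stands at 61.1 kcal/mol; C2-C4 is 1.82 Å long (bond order 0.40), C2-N9 is 1.89 Å long (0.70). At 52% of that stretch the path is not yet at its end: the energy there lies 36.5 kcal/mol above the minimum at the product end of the path. The calculation gives a reaction energy of 24.6 kcal/mol in electronic energy between the minima at the two ends of the path at B3LYP-D3(BJ)/def2-SVP in the gas phase.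

Where, then, does the transition state lie? The transition state comes at 67% of the stretch of the path in which the bonds change. The blind forecast that the transition state would be late holds: judged by how far the bond changes have come, the transition state is late.

How high is that saddle point? The calculation finds a 67.5 kcal/mol barrier in electronic energy above the minimum at the reactant end of the path at B3LYP-D3(BJ)/def2-SVP in the gas phase. Beside it stands a 72.6 kcal/mol barrier in electronic energy above the minimum at the reactant end of the path at ωB97M-V/def2-TZVP//B3LYP-D3(BJ)/def2-SVP in the gas phase. On the height of the climb, the blind forecast of 42.0 kcal/mol for the barrier in electronic energy above the minimum at the reactant end of the path at B3LYP-D3(BJ)/def2-SVP in the gas phase came out 25.5 kcal/mol too low.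

And do C2-C4 and C2-N9 change together or one after the other? C2-C4 reaches half of its change at 57% of the stretch of the path in which the bonds change, and C2-N9 reaches half of its change at 63% of that stretch. The blind forecast that C2-N9 would change before C2-C4 along the path has the numbers leaning against it: they put C2-C4 ahead, though not by enough on every measure for a firm call. As for the form of the path, the forecast that the path would run in two stages does not hold: the path has a single stage.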